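Start at the reactant end of the path, with every bond still where the left side of this scheme draws it: `CN(C)C(=O)[C:1](=[O:9])[CH2:4][Si:6](C)(C)C>>CN(C)C(=O)[C:1]([O:9][Si:6](C)(C)C)=[CH2:4]`. The step drawn here, read from left to right, is a 1,3-shift of a silyl group from carbon to oxygen.

On the left stands one neutral molecule, and it can be read along its backbone. At one end is a dimethylamide group: a nitrogen carrying two methyl groups, joined to its own carbonyl carbon. That carbonyl carbon is bonded directly to C1, a ketone carbon with a double bond to O9. The two carbonyl groups therefore sit side by side. C1 has one further neighbour, C4, a methylene carbon with two hydrogens. C4 is bonded to Si6, and Si6 carries three methyl groups: a trimethylsilyl group on the carbon next to the ketone.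

Now read across to the right. Every atom of the reactant is still there, and nothing has been gained or lost, so the two sides are isomers. The trimethylsilyl group now sits on oxygen, and the ketone has gone. The Si6-O9 bond forms. The Si6-C4 bond breaks. The C4-C1 bond rises to a double bond. The C1-O9 bond drops to a single bond.

Here is what each reacting atom bears on the two sides. Si6 keeps its three methyl groups and moves with them, trading C4 for O9 as its fourth neighbour. O9 is bonded to C1 alone on the left, and on the right it links C1 and Si6. C4 keeps its two hydrogens on both sides and ends up as a methylene end. C1 keeps the amide carbonyl carbon as a neighbour, so on the right it bears three groups: the silyloxy group, the methylene end and the dimethylamide carbonyl. The amide group itself is drawn the same on both sides, and the new carbon-carbon double bond stands directly next to its carbonyl, where the ketone stood. Silicon starts on carbon at one end of the path and finishes on oxygen at the other.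

At B3LYP-D3(BJ)/def2-SVP in the gas phase: electronic energies, counted from the minimum at the reactant end of the path; a bond's progress is the share made of its change in Wiberg bond order between the path's two ends. 36.3 kcal/mol up to the saddle point, -7.6 kcal/mol from end to end of the path. The saddle point has Si6-O9 at 2.03 Å (bond order 0.36) and Si6-C4 at 2.31 Å (bond order 0.34). On the mean the two forming and breaking bonds have come 53% of their way at the saddle point; the 56 steps of its class computed alike show a median of 54%, eight of ten between 52% and 55%: this step lies at the lower edge of that span, within a point of its end. Halved at the median of their reaction energies, -7.7 kcal/mol, these steps show a median of 54% at the saddle points of the more downhill half and of 54% in the other half: within a point of each other: in this class the two halves do not part; this step is of the less downhill half. Three classes computed alike, in the order of their median reaction energies, each with that median and with the median of how far the bonds have come at its saddle points: a 1,3-dipolar cycloaddition of an azomethine ylide to an alkene, 258 steps: -43.0 kcal/mol, 27%; this step's class, 56 steps: -7.7 kcal/mol, 54%; a 1,3-borotropic shift of an allylboron compound, 52 steps: +5.4 kcal/mol, 54%. A next step of this step's class has 2 points to allow for around the class's median: eight of ten or more of its steps keep within that.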